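`C/[C:4](CC#N)=[S+:3]\[O-:8].C[C:7]#[C:6]Br>>C[C@@:4]1(CC#N)[S:3][O:8][C:6](Br)=[C:7]1C`

`CCC/[C:4](C)=[S+:3]/[O-:8].C[C:7]#[C:6]Br>>CCC[C@:4]1(C)[S:3][O:8][C:6](Br)=[C:7]1C`

The pair shown is made of two reactions of a single class: each time, from left to right as drawn, a 1,3-dipolar cycloaddition of a sulfine (a thiocarbonyl oxide) to an alkyne.

Same in the cyanomethyl member and the propyl member: the alkyne on the left-hand side, with a methyl group on C7, bromine on C6, and the C7-C6 triple bond between them. Its partner on that side is the sulfine: C4 double-bonded to S3, O8 attached to S3, a formal plus on S3, a formal minus on O8, and a methyl group on C4. The right-hand side of each reaction is a single molecule, a five-membered ring running C4, S3, O8, C6, C7 and back to C4. New on the right are C4-C7 and O8-C6, two bonds that the left-hand side lacks. C4-S3 drops to a single bond. C7-C6 is triple on the left and double on the right, and the formal charges on S3 and O8 are gone. The one change from member to member is the other group on C4: a cyanomethyl group in the cyanomethyl member, a propyl group in the propyl member. On both sides of each reaction that group sits directly on C4, an atom whose bonds change.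

The reaction energies compared are electronic ones, for the gas phase; two reaction energies within 1.0 kcal/mol of each other are too close to call; otherwise the more negative one is named as the lower; right-hand side less left-hand side, taken between the separate, relaxed molecules of the two sides: that is either member's reaction energy; structures are not part of the comparison: reactants and products are those optimised at B3LYP-D3(BJ)/def2-SVP for both levels.

The cyanomethyl member has a reaction energy of -62.4 kcal/mol at B3LYP-D3(BJ)/def2-SVP, the propyl member one of -60.9 kcal/mol; the cyanomethyl member's reaction energy is the lower of the two, by 1.5 kcal/mol.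

The cyanomethyl member's reaction energy at B3LYP-D3(BJ)/def2-TZVP amounts to -45.6 kcal/mol, the propyl member's to -43.6 kcal/mol: a difference of 2.0 kcal/mol, and the cyanomethyl member lies lower.

On paper, the propyl member's reaction forwards and the cyanomethyl member's backwards add up to an exchange, whose energy is the propyl member's reaction energy less the cyanomethyl member's.

The shifts from B3LYP-D3(BJ)/def2-SVP to B3LYP-D3(BJ)/def2-TZVP are +16.8 kcal/mol (the cyanomethyl member) and +17.3 kcal/mol (the propyl member); the difference was +1.5 kcal/mol and becomes +2.0 kcal/mol: a change of 0.5 kcal/mol.

The count for this class covers 617 pairs built from 500 reactions: 0.6 kcal/mol is the median size of a difference's change, 18.9 kcal/mol that of a reaction energy's shift; in eight pairs out of ten the change is 1.3 kcal/mol or less; of 470 pairs with a lower member at B3LYP-D3(BJ)/def2-SVP, that member is still the lower at B3LYP-D3(BJ)/def2-TZVP in 422, the other one in none, and the call is too close in 48; this pair was itself counted for the class.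

For one more pair from the class, the difference at B3LYP-D3(BJ)/def2-SVP serves as the estimate at B3LYP-D3(BJ)/def2-TZVP, to within 1.3 kcal/mol eight times out of ten; of the 470 ranked pairs the ranking survives in 422; a difference changes by 0.6 kcal/mol in the median, a reaction energy on its own shifts by 18.9 kcal/mol: at least twice as much; whether either level is right in itself, these counts do not say.

The rule, applied to this pair, misses by 0.5 kcal/mol, within the 1.3 kcal/mol allowed; and the cyanomethyl member keeps the lower reaction energy from B3LYP-D3(BJ)/def2-SVP to B3LYP-D3(BJ)/def2-TZVP.

How often such an estimate holds was counted on some computed cases of the class; for further cases it may hold less often.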